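`C/[N:4]=[C:5](C)/[CH:3]=[CH:6]\N`

A: Begin with the ring in which the bonds change: four atoms, N4, C5, C3 and C6. In the open chain `C/[N:4]=[C:5](C)/[CH:3]=[CH:6]\N` they stand in a row. N4 is doubly bonded to C5, C5 is singly bonded to C3, and C3 is doubly bonded to C6.

B: And the groups around them?

A: N4 carries a methyl group, C5 carries another, and C6 carries the amino group. C3 and C6 each hold one hydrogen.

B: Then the two ends of the row, N4 and C6, are the atoms that must meet.

A: Yes. C6-N4 forms, and that closes the four-membered ring of `C[N:4]1[C@H:6](N)[CH:3]=[C:5]1C`. The other three ring bonds are redrawn. C5-N4 drops to a single bond. C5-C3 rises to a double bond. C3-C6 drops to a single bond. C6 ends up with four different neighbours, so it becomes a stereocentre.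

B: One new bond and three shifted ones, all inside a ring of four. What do you want to know?

A: Three things. How high is the top of the path? Where in the bond changes does the transition state lie? And how long is the new bond at that place?

B: Fix the conventions, then walk the path from the open chain.

A: For the energies, the level is B3LYP-D3(BJ)/def2-SVP in the gas phase and the energies are given in electronic energy, unless something else is named; a barrier is counted from the minimum at the reactant end of the path. For the bonding, the charges are IAO charges and the bond orders are of Wiberg's kind, in the IAO basis.

B: Do the four changes come in separate episodes?

A: The calculation gives a plain answer: along the path the bonds change in one stage.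

B: Then one bond can serve as the marker. Take the distance between N4 and C6 at the top.

A: By the calculation, 36% into the stretch of the path in which the bonds change, the electronic energy at B3LYP-D3(BJ)/def2-SVP in the gas phase stands at 52.0 kcal/mol above the minimum at the reactant end of the path; C6-N4 is 2.18 Å long (bond order 0.37).

B: Is that point the saddle itself?

A: By the calculation, the transition state lies at 36% of the stretch of the path in which the bonds change. Also, judged by how far the bond changes have come, the transition state is early.

B: So the climb has its number.

A: The calculation gives a barrier of 52.0 kcal/mol in electronic energy above the minimum at the reactant end of the path at B3LYP-D3(BJ)/def2-SVP in the gas phase. On the same geometries, the second method gives a barrier of 51.4 kcal/mol in electronic energy above the minimum at the reactant end of the path at ωB97M-V/def2-TZVP//B3LYP-D3(BJ)/def2-SVP in the gas phase.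

B: Beyond the top, where is the midpoint of the ring closure?

A: In the calculation, C6-N4 is half changed at 48% of the stretch of the path in which the bonds change.

B: Now go on toward the ring. Look again at the gap between N4 and C6, and at the energy that remains there.

A: The calculation finds that 78% into the stretch of the path in which the bonds change, the electronic energy at B3LYP-D3(BJ)/def2-SVP in the gas phase stands at 41.6 kcal/mol above the minimum at the reactant end of the path; C6-N4 is 1.80 Å long (bond order 0.71).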